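The drawn reaction is `c1(C(Nc2nn3c(nccc3n2)-c2cnccc2)=O)ccc(cc1)-[c:2]1[n:10][n:3][c:7]([n:4][n:8]1)C.[CH2:1]=[CH:11]OC>>c1cc([C@:2]23[N:10]=[N:3][C@:7]([N:4]=[N:8]2)([C@@H:11](OC)[CH2:1]3)C)ccc1C(Nc1nc2ccnc(-c3cccnc3)n2n1)=O`. Read left to right, the step is a cycloaddition of an alkene to a tetrazine, as far as the bicycle that still holds nitrogen.

The substrate holds a six-membered ring of four nitrogens and two carbons. C2 carries a para-substituted phenyl ring, whose amide group links it to a fused heterocycle bearing a pyridine ring. C7 carries a methyl group. In the methyl vinyl ether, C11 bears the methoxy group and C1 is the methylene end of the alkene. Two bonds form, C2-C1 and C7-C11. In the product, C1-C11 turns into a single bond and forms a two-carbon bridge between C2 and C7. Each of those two carbons is then bonded to two nitrogens, to one bridge carbon and to its own substituent. N3-N10 and N8-N4 are drawn as double bonds in the product.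

What would one expect from these structures? The forecaster saw the drawings, the bonds that change, the method and what was asked, and no number. The forecaster reasoned that the methoxy group would push electron density onto C1. It reasoned that C1 would be the nucleophilic end of the alkene and that C2 would be the more electrophilic ring position. The forecaster expected C2-C1 to be the shorter of the two new bonds at the saddle point. It reasoned that C11 would develop partial cationic character and that C7-C11 would stay clearly longer. The forecaster judged the tetrazine only moderately activated because of its one alkyl group and its one aryl group. It judged the methyl vinyl ether a reasonably good partner. The forecaster reasoned that contacts between the partners would be lost at the saddle point and that this loss would add to the barrier.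

How high does the barrier lie? Both geometries and energies are those of the neural network potential OrbMol v2. The potential approximates ωB97M-V with def2-TZVPD. A small network taught on related steps at the potential's target DFT level corrected both geometries and energies. The measure is gas-phase electronic energy, from the complex of both partners. The calculation finds a 22.4 kcal/mol barrier. The blind forecast of 16.0 kcal/mol for the barrier proved 6.4 kcal/mol too low. The start is one located arrangement of the partners, in one conformer, which need not be the lowest.

And what of the product side? The two sides of the step differ by an energy change of -10.0 kcal/mol between the two end minima.

How far have the bonds of the two partners changed at the saddle point? GFN2-xTB supplied both the charges and the Wiberg bond orders. The alkene carbons show a bond order of 1.43 for C1-C11 at the saddle point. Around C2, the ring has a bond order of 1.19 for N10-C2 and a bond order of 1.17 for C2-N8. Around C7, it has a bond order of 1.24 for C7-N3 and a bond order of 1.24 for C7-N4. The two nitrogen-nitrogen links show a bond order of 1.54 for N3-N10 and a bond order of 1.56 for N8-N4. The new bonds carry a bond order of 0.41 for C2-C1 and a bond order of 0.26 for C7-C11.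

What remains is the distance across each new bond. The optimised product has a C2-C1 distance of 1.55 Å at the product end and a C7-C11 distance of 1.56 Å at the path's end. The saddle point has C2-C1 at 2.00 Å. The guess of 2.05 Å for C2-C1 was 0.05 Å too long. C7-C11 at the saddle, 2.20 Å, is longer than C2-C1, 2.00 Å. The blind forecast of 2.45 Å for C7-C11 at the saddle ended up 0.25 Å too long.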